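Notes to self. Bonds to make and break, read off `C[C:7](=[S:2])[O:4][c:5]1cccc(-c2ccncc2)c1>>C[C:7]([S:2][c:5]1cccc(-c2ccncc2)c1)=[O:4]`: C5-S2 forms and C5-O4 breaks. The step drawn here, read from left to right, is a 1,3 shift of an aryl group from oxygen to sulfur in O-aryl thiono compounds.

What the drawings give: C5 is the ring carbon that is bonded to O4 on the left of the arrow and to S2 on the right. On the left, O4 links C5 to C7, and C7 holds S2 by a double bond and also bears a methyl group. On the right the roles are swapped: S2 is the link and O4 is the doubly bound atom. So O4-C7 rises to a double bond and C7-S2 drops to a single bond, in the same step. The ring that moves also carries a pyridine ring, meta to C5. That pyridine ring and the methyl group on C7 are drawn unchanged on both sides.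

Open questions. How long are C5-S2 and C5-O4 at the saddle point? Has one of them come further than the other? Where between reactant and product does the saddle point lie? What happens to the charge on O4, S2 and C5 on the way there? How high is the climb, and where does the step end?

By bond order is meant the Wiberg bond order in the IAO basis, by charge the IAO charge, at B3LYP-D3(BJ)/def2-SVP.

Lengths to start with. In the calculation the path runs from C5-O4 at 1.39 Å at the reactant end of the path to C5-S2 at 1.78 Å at the product end of the path. The optimised structure between those ends has C5-S2 at 2.29 Å and C5-O4 at 1.87 Å at the transition state, and it has a single imaginary frequency of 572i cm-1. What carries the motion across the saddle? Of the stretching of the two forming and breaking bonds in the imaginary mode, C5-O4 makes up 73%.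

Next, the bond orders of the same structure: it carries a bond order of 0.54 for C5-S2 at the transition state and a bond order of 0.43 for C5-O4. Around C7 the saddle point carries a bond order of 1.49 for O4-C7 and a bond order of 1.38 for C7-S2. How far has each of the two drawn bonds come? C5-S2 stands at 52% of its change in bond order, and C5-O4 stands at 54% of its change in bond order. C5-O4 and C5-S2 are about equally far along at the transition state, with a synchronicity of 0.98 at the transition state. The saddle point is central, and along the path the bonds change in one stage.

Now the charges, atom by atom. O4 goes from a charge of -0.28 e on O4 at the reactant end of the path to a charge of -0.35 e on O4 at the transition state. S2 goes from a charge of -0.14 e on S2 at the reactant end of the path to a charge of -0.04 e on S2 at the transition state. C5, the atom that changes partner, goes from a charge of 0.20 e on C5 at the reactant end of the path to a charge of 0.16 e on C5 at the transition state.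

Last come the energies, and the convention for them: unless the sentence names something else, read every energy as free energy (low modes after Grimme, 1 atm) at M06-2X/def2-TZVP on geometries from B3LYP-D3(BJ)/def2-SVP in the gas phase and every barrier as measured from the reactant at its lowest located minimum. The climb to the saddle point comes out as a barrier of 44.4 kcal/mol at M06-2X/def2-TZVP//B3LYP-D3(BJ)/def2-SVP in the gas phase, in free energy (low modes after Grimme, 1 atm), above the reactant at its lowest located minimum. The step ends at a reaction energy of -11.9 kcal/mol at M06-2X/def2-TZVP//B3LYP-D3(BJ)/def2-SVP in the gas phase, in free energy (low modes after Grimme, 1 atm), between the reactant and the product, each at its lowest located minimum.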